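Notes on this step: `CNC(C)[CH:9]=[O:7].[H][H]>>CNC(C)[CH2:9][OH:7]`.

The forecaster pictured dihydrogen coming side-on onto the carbonyl double bond, with everything happening in one motion. Reading the drawing: C9 is the aldehyde carbon and O7 its oxygen, and the neighbouring carbon carries a methyl group and a methylamino group. C9-Ha and O7-Hb form, Hb-Ha breaks, and C9-O7 drops to a single bond, so the reacting atoms make a ring of four atoms in the transition state.

The forecaster reasoned that such a four-centre arrangement would give poor orbital overlap. The forecaster argued that dihydrogen would offer no low-lying empty orbital to accept electrons, and that the carbonyl orbitals would align badly with it. The forecaster reasoned from that overlap problem to its number for the barrier. The forecaster judged that the substituents should matter only modestly. The amino group was thought to stay out of the four-centre geometry, and the aldehyde should behave like a simple aliphatic one. The forecaster expected the exothermic overall change to pull the saddle toward the reactant side, but the severe distortion should still stretch Hb-Ha. The forecaster concluded that Hb-Ha should be clearly stretched, that O7-Hb should be partly made, and that the transition state as a whole should be central.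

Now the optimised structure, one bond at a time. Start with the bond that breaks. The calculation has an Hb-Ha distance of 0.76 Å at the reactant end of the path and an Hb-Ha distance of 1.02 Å at the transition state. The forecast of 1.10 Å for Hb-Ha was 0.08 Å too long, which counts as a hit.

Next, the oxygen side of the ring. For this new bond the computed path has an O7-Hb distance of 0.97 Å at the product end of the path, set against an O7-Hb distance of 1.36 Å at the transition state. The forecast of 1.30 Å for O7-Hb was 0.06 Å too short, which counts as a hit.

The carbon side remains. Its new bond shows a C9-Ha distance of 1.50 Å and a C9-Ha distance of 1.11 Å at the product end of the path.

How far has each bond come? For this question, the bond orders are of Wiberg's kind, in the IAO basis and the charges are IAO charges, at B3LYP-D3(BJ)/def2-SVP. Between the two new bonds, the bond order of C9-Ha at the transition state, 0.37, is larger than that of O7-Hb, 0.20. The two old bonds show a bond order of 0.27 for Hb-Ha at the transition state and a bond order of 1.16 for C9-O7. Set against where each bond is heading, Hb-Ha has covered 73% of the way to its product bond order, C9-Ha has covered 39% of the way to its product bond order and O7-Hb has covered 21% of the way to its product bond order. Hb-Ha is further along than C9-Ha at the transition state, and Hb-Ha is further along than O7-Hb at the transition state. On average the three forming and breaking bonds stand at 44% of their change in bond order at the transition state.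

Now the overall character of the saddle point. The blind forecast that the transition state would be central holds: this is a central transition state.

Charge is the next thing to trace. Partner A is `[H][H]`, which bears Hb and Ha, and partner B is `CNC(C)[CH:9]=[O:7]`, which bears O7 and C9. Between the two molecules, partner A has given up 0.27 e of charge at the transition state and partner B has taken up 0.27 e of charge at the transition state. Atom by atom, the calculation has Hb with a charge of 0.02 e at the reactant end of the path and then Hb with a charge of 0.35 e at the transition state. The other hydrogen shows Ha with a charge of -0.03 e at the reactant end of the path and then Ha with a charge of -0.08 e at the transition state. On the carbonyl, the oxygen shows O7 with a charge of -0.37 e at the reactant end of the path and then O7 with a charge of -0.63 e at the transition state. Its carbon shows C9 with a charge of 0.27 e at the reactant end of the path and then C9 with a charge of 0.20 e at the transition state.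

Last comes the cost of reaching this geometry. Unless something else is named, an energy here is an electronic energy at ωB97M-V/def2-TZVP on geometries from B3LYP-D3(BJ)/def2-SVP in the gas phase, and a barrier is counted from the separated molecules. Splitting the cost by partner, the electronic distortion energy of partner A at B3LYP-D3(BJ)/def2-SVP in the gas phase, 16.8 kcal/mol, is smaller than that of partner B, 18.5 kcal/mol. The 16.8 kcal/mol of electronic energy to distort partner A, the 18.5 kcal/mol of electronic energy to distort partner B and the electronic interaction energy of 30.9 kcal/mol between them add up to the barrier of 66.2 kcal/mol in electronic energy above the separated molecules at B3LYP-D3(BJ)/def2-SVP in the gas phase.

For the climb itself, the calculation gives a 67.3 kcal/mol barrier in electronic energy above the separated molecules at ωB97M-V/def2-TZVP//B3LYP-D3(BJ)/def2-SVP in the gas phase. The blind forecast of 70.0 kcal/mol for the barrier in electronic energy above the separated molecules at ωB97M-V/def2-TZVP//B3LYP-D3(BJ)/def2-SVP in the gas phase was 2.7 kcal/mol too high.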